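`CC/[CH:3]=[N+:5](/C)[O-:1].C1CC1[C:9]#[CH:6]>>CC[C@H:3]1[N:5](C)[O:1][CH:6]=[C:9]1C1CC1`

`CC(=O)/[CH:3]=[N+:5](/C)[O-:1].C1CC1[C:9]#[CH:6]>>CC(=O)[C@@H:3]1[N:5](C)[O:1][CH:6]=[C:9]1C1CC1`

Taken from left to right as drawn, the one reaction is a 1,3-dipolar cycloaddition of a nitrone to an alkyne and so is the other.

Both reactions take the same alkyne on the left-hand side, a terminal alkyne whose C9 bears a cyclopropyl ring and whose C6 bears hydrogen, and both take a nitrone in which C3 is doubly bonded to N5, N5 carries a methyl group and a positive formal charge, and O1 on N5 carries a negative one. On the right-hand side of each reaction stands one molecule with a ring of five atoms: C3, N5, O1, C6 and C9. The right-hand side has two bonds that the left-hand side lacks, C3-C9 and O1-C6. C3-N5 drops to a single bond; C9-C6, triple on the left-hand side, is a double bond on the right-hand side; the formal charges on N5 and O1 are gone. The one group that is changed stands on C3. In the ethyl member it is an ethyl group, in the acetyl member an acetyl group, attached through its carbonyl carbon. On the left-hand side that group sits on an atom of the double bond C3-N5; on the right-hand side it sits on the same atom, now a ring carbon joined to N5 and C9 and carrying one hydrogen.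

One definition serves both members: right-hand side less left-hand side, taken between the separate, relaxed molecules of the two sides; two reaction energies within 1.0 kcal/mol of each other are too close to call; otherwise the more negative one is named as the lower; neither the kind of energy nor the medium changes: each number is an electronic reaction energy in the gas phase; the four numbers rest on the structures optimised at B3LYP-D3(BJ)/def2-SVP. The ethyl member's reaction energy at B3LYP-D3(BJ)/def2-SVP amounts to -47.4 kcal/mol, the acetyl member's to -46.3 kcal/mol; the two differ by 1.1 kcal/mol, with the ethyl member the lower. The reaction energies at B3LYP-D3(BJ)/def2-TZVP are -39.6 kcal/mol (the ethyl member) and -39.1 kcal/mol (the acetyl member): too close to call, the difference being 0.5 kcal/mol. The difference, the acetyl member's reaction energy less the ethyl member's, is what a formal exchange would cost or give: the acetyl member's reaction forwards together with the ethyl member's backwards. Between B3LYP-D3(BJ)/def2-SVP and B3LYP-D3(BJ)/def2-TZVP the shifts in reaction energy are +7.8 kcal/mol for the ethyl member, +7.2 kcal/mol for the acetyl member: the difference goes from +1.1 kcal/mol to +0.5 kcal/mol, a change of 0.6 kcal/mol. In this class, where 301 pairs of 307 reactions are counted, the median sizes are 7.6 kcal/mol for the shift of a reaction energy and 0.6 kcal/mol for the change of a difference; in eight pairs out of ten the change stays at 1.0 kcal/mol or less; ranking is possible at B3LYP-D3(BJ)/def2-SVP for 193 pairs: at B3LYP-D3(BJ)/def2-TZVP the ranking comes out the same in 177, opposite in none, too close to call in 16; that count includes this pair. If a further pair from the class is to be judged, no correction is applied: the difference at B3LYP-D3(BJ)/def2-SVP is taken over at B3LYP-D3(BJ)/def2-TZVP, and eight times out of ten that misses by 1.0 kcal/mol or less; of the 193 ranked pairs the ranking survives in 177; the 0.6 kcal/mol of a difference compares with 7.6 kcal/mol for a reaction energy on its own: at least double; agreement between the two settings is counted; the accuracy of either level is a separate matter. For this pair the rule is off by 0.6 kcal/mol, a miss within the 1.0 kcal/mol that covers eight pairs in ten; the ethyl member lies lower at B3LYP-D3(BJ)/def2-SVP, while at B3LYP-D3(BJ)/def2-TZVP no lower member can be named.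

How often such an estimate holds was counted on some computed cases of the class; for further cases it may hold less often.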